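Look for the bonds to make and break, by their atom labels, in `C/[CH:7]=[N+:4](\[O-:2])[CH3:9]>>C/[CH:7]=[N:4]\[O:2][CH3:9]`. A class here gathers steps in which the same bonds change; in this step a carbon-oxygen bond forms and a carbon-nitrogen bond breaks; its fellow members are steps that start from one molecule, from a public data set, recomputed here. For the class it counts which bonds change and which of them share an atom, nothing else in the molecule; no member has more than 10 non-hydrogen atoms.

C9-O2 is the bond to make and C9-N4 the bond to break. The starting molecule is a nitrone. Its nitrogen, N4, carries three partners: C7 through a double bond, O2 through a single bond, and the methyl carbon C9 through a single bond. N4 bears the formal positive charge. O2 is bonded to N4 alone and bears the formal negative charge. C7 carries one hydrogen and an unlabelled methyl group, and the drawing places that methyl group on the same side of the double bond as O2. C9 carries three hydrogens and has N4 as its one other partner. N4 and O2 are directly bonded neighbours, and C9 passes from the one to the other. The product is an oxime ether: O2 now bears C9 as a methyl group, N4 has two bonded neighbours, C7 and O2, and both formal charges are gone.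

Measured from the minimum at the reactant end of the path, the two barriers share one level, B3LYP-D3(BJ)/def2-SVP in the gas phase, which also gave geometries and harmonic frequencies; in this class one molecule passes through the saddle point. Vibrations keep half a quantum each even at absolute zero: the zero-point energy; its change on the way to the saddle point goes into the barrier. This step's barrier goes from 75.4 kcal/mol in electronic energy to 73.0 kcal/mol with zero-point energy: by -2.4 kcal/mol. Over 137 counted steps of the class: a median correction of -2.1 kcal/mol, -2.7 kcal/mol to -0.9 kcal/mol for four in five; this step's correction lies inside that range. On a further step of the class take 2.1 kcal/mol off the electronic barrier and keep a margin of 1.2 kcal/mol: that held in at least four of five counted steps. Here: 75.4 kcal/mol less 2.1 kcal/mol leaves 73.3 kcal/mol, against 73.0 kcal/mol computed: 0.3 kcal/mol apart, inside the margin.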